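The forecaster could see the structures, the bonds that change, the level, the medium and what was asked, but it saw no number of the calculation. The reaction as drawn is `c1(cccc(F)c1C#Cc1c[n:5]c2c(c1)cc[nH]2)F.[CH2:6]([Br:9])c1ccc(F)cc1>>c1[n+:5]([CH2:6]c2ccc(cc2)F)c2c(cc1C#Cc1c(F)cccc1F)cc[nH]2.[Br-:9]`. In the substrate, N5 is the ring nitrogen of a six-membered ring. That ring is fused to a five-membered ring that carries a hydrogen on its own nitrogen. A carbon-carbon triple bond links the six-membered ring to a phenyl ring, which bears two fluorines on the carbons next to the attachment. In the fluorobenzyl bromide, C6 is a methylene carbon that carries Br9 and a phenyl ring with fluorine in the para position. N5-C6 forms and C6-Br9 breaks. Two neutral reactants give a cation and a bromide anion.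

The step is an SN2 attack on an alkyl halide by the ring nitrogen of a pyridine-type heteroarene.

From the structures the forecaster reasoned that N5 would attack C6 from behind and that bromide would leave. The forecaster reasoned that the growing separation of charge would weigh on the barrier. It expected the aryl ring on C6 to ease that barrier. It judged that the fused five-membered ring and the alkynyl group would roughly cancel in their effect on N5. The forecaster assumed that the reference state would be well stabilised, which should raise the apparent barrier. The forecaster concluded with one figure for the barrier. For the geometry the forecaster reasoned that the charge separation would demand substantial ionisation, so C6-Br9 should be stretched well beyond its normal length. It expected N5-C6 to be fairly advanced at the saddle point.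

OrbMol v2 (a neural network potential) produced coordinates and energies. The measure is gas-phase free energy (298 K, 1 atm, low modes treated after Grimme), from the partners' complex, unless said otherwise.

How high is the step? For the displacement at C6, the calculation gives a barrier that comes to 34.6 kcal/mol. The blind forecast of 23.0 kcal/mol for the barrier turned out 11.6 kcal/mol too low. One starting conformer lies behind the barrier.

What do the two changing bonds look like? Here bond orders (Wiberg) and charges were taken from GFN2-xTB. The bond to bromine comes first, with a C6-Br9 length of 1.96 Å at the reactant end of the path. Against that stands C6-Br9 measuring 2.59 Å at the saddle point. The guess of 2.50 Å for C6-Br9 proved 0.09 Å too short. The same saddle point has a C6-Br9 bond order of 0.43, beside an N5-C6 bond order of 0.39.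

The bond to nitrogen remains. The optimised structures give an N5-C6 distance of 1.49 Å at the product end of the path, and opposite it N5-C6 measuring 1.92 Å at the saddle. The guess of 2.05 Å for N5-C6 ended up 0.13 Å too long. The potential aims to copy ωB97M-V with def2-TZVPD.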